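`CN(C)[C:6](=[CH2:1])[CH2:7][N+:9](C)(C)[O-:2]`

C6 carries the dimethylamino group and a double bond to the methylene end C1. Its other neighbour, C7, is a methylene joined to N9. N9 bears two methyl groups and O2, with a positive formal charge on N9 and a negative one on O2. The step as drawn: `CN(C)[C:6](=[CH2:1])[CH2:7][N+:9](C)(C)[O-:2]>>CN(C)[C:6]([CH2:1][O:2][N:9](C)C)=[CH2:7]`. The step drawn here, read from left to right, is a [2,3]-Meisenheimer rearrangement of an allylic amine oxide.

Reading the drawing, the C1-O2 bond forms and the C7-N9 bond breaks. C6-C7 rises to a double bond, and C1-C6 drops to a single bond. The product has no formal charges, and the dimethylamino group stays on C6.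

The forecaster reasoned that the charge separation on N9 and O2 would disappear. It argued that a stronger carbon-oxygen bond would replace the lost carbon-nitrogen bond. It expected a strongly downhill step. The forecaster reasoned that the dimethylamino group would raise the electron density at C1 and help the new bond begin, but it was probably mistaken on the second point, as extra density at C1 should hinder attack by the nucleophilic O2. It expected the short tether to hold O2 close to C1 at small cost. It concluded that these features would keep the barrier down.

Now the height of the barrier. Energies are given in electronic energy at ωB97M-V/def2-TZVP//B3LYP-D3(BJ)/def2-SVP in the gas phase and a barrier is counted from the reactant at its lowest located minimum, unless something else is named. The calculation finds a 26.5 kcal/mol barrier in electronic energy above the reactant at its lowest located minimum at ωB97M-V/def2-TZVP//B3LYP-D3(BJ)/def2-SVP in the gas phase. The blind forecast of 19.0 kcal/mol for the barrier in electronic energy above the reactant at its lowest located minimum at ωB97M-V/def2-TZVP//B3LYP-D3(BJ)/def2-SVP in the gas phase proved 7.5 kcal/mol too low.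

Next, the kind of energy. Adding zero-point energy leaves a 24.3 kcal/mol barrier in electronic energy with zero-point energy above the reactant at its lowest located minimum at ωB97M-V/def2-TZVP//B3LYP-D3(BJ)/def2-SVP in the gas phase. Enthalpy comes to a 24.4 kcal/mol barrier in enthalpy above the reactant at its lowest located minimum at ωB97M-V/def2-TZVP//B3LYP-D3(BJ)/def2-SVP in the gas phase. Harmonic free energy stands at a 24.3 kcal/mol barrier in free energy (harmonic, 1 atm) above the reactant at its lowest located minimum at ωB97M-V/def2-TZVP//B3LYP-D3(BJ)/def2-SVP in the gas phase. At B3LYP-D3(BJ)/def2-SVP in the gas phase, free energy (harmonic, 1 atm) in place of electronic energy lowers the barrier, counted from the reactant at its lowest located minimum, by 2.2 kcal/mol.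

The treatment of low modes after Grimme gives each vibration an entropy between that of a harmonic oscillator and that of a free rotor, closer to the rotor the softer the vibration, and it keeps zero-point energy and enthalpy harmonic. With that treatment, the free energy stands at a 24.2 kcal/mol barrier in free energy (low modes after Grimme, 1 atm) above the reactant at its lowest located minimum at ωB97M-V/def2-TZVP//B3LYP-D3(BJ)/def2-SVP in the gas phase. At B3LYP-D3(BJ)/def2-SVP in the gas phase, free energy (low modes after Grimme, 1 atm) in place of electronic energy lowers the barrier, counted from the reactant at its lowest located minimum, by 2.3 kcal/mol.

Changing the standard state brings a 24.3 kcal/mol barrier in free energy (harmonic, 1 M) above the reactant at its lowest located minimum at ωB97M-V/def2-TZVP//B3LYP-D3(BJ)/def2-SVP in the gas phase and a 24.2 kcal/mol barrier in free energy (low modes after Grimme, 1 M) above the reactant at its lowest located minimum at ωB97M-V/def2-TZVP//B3LYP-D3(BJ)/def2-SVP in the gas phase.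

Where does the count start? The path has a starting point of its own, and from there the climb is a 24.7 kcal/mol barrier in electronic energy above the minimum at the reactant end of the path at ωB97M-V/def2-TZVP//B3LYP-D3(BJ)/def2-SVP in the gas phase.

Last, where the step leads. The step has a reaction energy of -14.1 kcal/mol in electronic energy between the reactant and the product, each at its lowest located minimum at ωB97M-V/def2-TZVP//B3LYP-D3(BJ)/def2-SVP in the gas phase. The blind forecast of -27.0 kcal/mol for the reaction energy in electronic energy between the reactant and the product, each at its lowest located minimum at ωB97M-V/def2-TZVP//B3LYP-D3(BJ)/def2-SVP in the gas phase proved 12.9 kcal/mol too low. The path shows a reaction energy of -15.9 kcal/mol in electronic energy between the minima at the two ends of the path at ωB97M-V/def2-TZVP//B3LYP-D3(BJ)/def2-SVP in the gas phase. The same path has a reaction energy of -20.4 kcal/mol in electronic energy between the minima at the two ends of the path at B3LYP-D3(BJ)/def2-SVP in the gas phase.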